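Question: for the endo addition `[CH2:8]=[O+:7][O-:6].O=C1CCC[CH:2]=[C:4]1Cl>>O=C1CCC[C@H:2]2[O:6][O:7][CH2:8][C@@:4]12Cl`, follow the path from the reactant end to the product end and state where the transition state lies, how high the barrier is, and in what order the bonds change.

At the reactant end there are two separate molecules. One is `[CH2:8]=[O+:7][O-:6]`, a chain of three heavy atoms in which the methylene carbon C8 is drawn with a double bond to O7, O7 carries the formal positive charge, and the terminal O6 carries the formal negative charge. The other is `O=C1CCC[CH:2]=[C:4]1Cl`, a six-membered ring that holds a ketone group and, next to it, the double bond C4-C2. C4 bears the chlorine and is joined to the carbonyl carbon; C2 bears one hydrogen and is joined to the chain of methylene groups.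

The product `O=C1CCC[C@H:2]2[O:6][O:7][CH2:8][C@@:4]12Cl` says what has to happen. C8-C4 forms and O6-C2 forms. C8-O7 drops to a single bond, and C4-C2 drops to a single bond. The chain C8, O7, O6 is thereby joined at its two ends to C4 and C2, so a five-membered ring with two neighbouring oxygen atoms is closed onto the six-membered ring, and C2 and C4 become stereocentres.

Three things are open. How do the two ends of the chain stand to C4 and C2 at the start of the stretch in which the bonds change? Where on that stretch is the top of the energy profile, and how high is it? Does one of the two new bonds close while the other waits?

Two conventions are needed for the answers. For the energies, barriers are counted from the complex of the two partners; unless something else is named they are given in electronic energy, in the gas phase, at B3LYP-D3(BJ)/def2-SVP. For the bonds, the bond orders are of Wiberg's kind, in the IAO basis and the charges are IAO charges.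

The thing to look at at the start of the stretch is the pair of distances between the chain ends and the ring carbons: 1% into the stretch of the path in which the bonds change, the electronic energy at B3LYP-D3(BJ)/def2-SVP in the gas phase stands at 0.8 kcal/mol above the complex of the two partners; C8-C4 is 2.77 Å long (bond order 0.06), O6-C2 is 2.54 Å long (0.09).

Next comes the top of the profile. In the calculation the transition state lies at 32% of the stretch of the path in which the bonds change, and judged by how far the bond changes have come, the transition state is early. The saddle point stands at a barrier in electronic energy above the complex of the two partners at B3LYP-D3(BJ)/def2-SVP in the gas phase that comes to 2.5 kcal/mol. A single-point energy on the same geometry yields a barrier in electronic energy above the complex of the two partners at ωB97M-V/def2-TZVP//B3LYP-D3(BJ)/def2-SVP in the gas phase that comes to 3.7 kcal/mol.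

Beyond the saddle point, the same two contacts and the energy are read again in the middle of the stretch: 50% into the stretch of the path in which the bonds change, the electronic energy at B3LYP-D3(BJ)/def2-SVP in the gas phase stands at 0.3 kcal/mol below the complex of the two partners; C8-C4 is 2.23 Å long (bond order 0.40), O6-C2 is 2.03 Å long (0.46).

What remains is the order of the two closures and the number of stages. On the stages, the path has a single stage. For the order of the closures, the computed bond orders show that along the path O6-C2 and C8-C4 change together.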